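I read the groups off the drawing: `O=[C:2]=[CH:9]Cl.CC(C)[C:8](C)=[C:6]=O>>CC(C)[C@@:8]1(C)[C:2](=O)[C@H:9](Cl)[C:6]1=O`. On the left-hand molecule, C9 holds a chlorine and one hydrogen, and it is double-bonded to C2, which carries an oxygen and nothing else. On the other molecule, C8 holds a methyl group and an isopropyl group, and it is double-bonded to C6, which also carries an oxygen and nothing else. Now the bonds. C9-C6 forms. C2-C8 forms. C9-C2 drops to a single bond. C8-C6 drops to a single bond. In the product, C2, C9, C6 and C8 make a four-membered ring, and C2 and C6 each keep their oxygen as a carbonyl group. C8 ends up with four carbon neighbours: the methyl carbon, the isopropyl carbon, C2 and C6. C9 ends up with the chlorine, the hydrogen, C2 and C6.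

The step drawn here, read from left to right, is a [2+2] cycloaddition of two ketenes to a cyclobutane-1,3-dione.

I fix the ground next. The saddle point and the minima on both sides were optimised at B3LYP-D3(BJ)/def2-SVP. Every other level I use is a single point on those geometries. So my questions are plain. How high is the barrier at the level of the optimisation? What number does each other level put on this one saddle point? What does each give for the reaction energy?

Energies are given in electronic energy at B3LYP-D3(BJ)/def2-SVP in the gas phase, unless something else is named, and a barrier is counted from the separated molecules.

I start where the geometries were found. The calculation finds a barrier in electronic energy above the separated molecules at B3LYP-D3(BJ)/def2-SVP in the gas phase that comes to 18.3 kcal/mol. For the step from end to end I note a -34.7 kcal/mol reaction energy in electronic energy between the separate, relaxed molecules of the two sides at B3LYP-D3(BJ)/def2-SVP in the gas phase.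

Now I keep the basis set and remove the dispersion term. That single point gives me a barrier in electronic energy above the separated molecules at B3LYP/def2-SVP//B3LYP-D3(BJ)/def2-SVP in the gas phase that comes to 25.3 kcal/mol. The two sides of the step then stand at a -26.9 kcal/mol reaction energy in electronic energy between the separate, relaxed molecules of the two sides at B3LYP/def2-SVP//B3LYP-D3(BJ)/def2-SVP in the gas phase. I write the shift down: at B3LYP-D3(BJ)/def2-SVP, in electronic energy, the D3(BJ) dispersion term lowers the barrier, counted from the separated molecules, by 7.0 kcal/mol.

Next I restore the dispersion term and change the basis set alone. Here I get a barrier in electronic energy above the separated molecules at B3LYP-D3(BJ)/6-31G(d)//B3LYP-D3(BJ)/def2-SVP in the gas phase that comes to 18.1 kcal/mol. The two sides come out with a -36.5 kcal/mol reaction energy in electronic energy between the separate, relaxed molecules of the two sides at B3LYP-D3(BJ)/6-31G(d)//B3LYP-D3(BJ)/def2-SVP in the gas phase. I write this shift down too: in electronic energy in the gas phase, the change from B3LYP-D3(BJ)/def2-SVP to B3LYP-D3(BJ)/6-31G(d)//B3LYP-D3(BJ)/def2-SVP moves the barrier, counted from the separated molecules, by 0.1 kcal/mol, which counts as about the same.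

Now I change functional and basis set in one move. The saddle point carries a barrier in electronic energy above the separated molecules at M06-2X/6-311+G(d,p)//B3LYP-D3(BJ)/def2-SVP in the gas phase that comes to 22.9 kcal/mol. The step as a whole carries a -34.7 kcal/mol reaction energy in electronic energy between the separate, relaxed molecules of the two sides at M06-2X/6-311+G(d,p)//B3LYP-D3(BJ)/def2-SVP in the gas phase. Against the level of the optimisation, the entry is clear: in electronic energy in the gas phase, the change from B3LYP-D3(BJ)/def2-SVP to M06-2X/6-311+G(d,p)//B3LYP-D3(BJ)/def2-SVP raises the barrier, counted from the separated molecules, by 4.6 kcal/mol.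

One level remains, again with its own functional and basis set. The computed result for the saddle point is a barrier in electronic energy above the separated molecules at ωB97X-D/def2-TZVP//B3LYP-D3(BJ)/def2-SVP in the gas phase that comes to 26.1 kcal/mol. For the two sides I have a -33.7 kcal/mol reaction energy in electronic energy between the separate, relaxed molecules of the two sides at ωB97X-D/def2-TZVP//B3LYP-D3(BJ)/def2-SVP in the gas phase. I close the list with the last shift: in electronic energy in the gas phase, the change from B3LYP-D3(BJ)/def2-SVP to ωB97X-D/def2-TZVP//B3LYP-D3(BJ)/def2-SVP raises the barrier, counted from the separated molecules, by 7.8 kcal/mol.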